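`C/[CH:6]=[N+:9](/C)[O-:3].COc1ccc([N:7]=[C:1]=O)cc1`

C6-N7 and O3-C1 are the two bonds to be made in `C/[CH:6]=[N+:9](/C)[O-:3].COc1ccc([N:7]=[C:1]=O)cc1>>COc1ccc([N:7]2[C@@H:6](C)[N:9](C)[O:3][C:1]2=O)cc1`. C6-N9 drops to a single bond, and N7-C1 drops to a single bond. As drawn, O3 bears the negative formal charge and N9 the positive one, and both charges are gone in the product. C6, N9, O3, C1 and N7 make up a ring of five atoms in the product, with the aryl group on N7. The step drawn here, read from left to right, is a 1,3-dipolar cycloaddition of a nitrone to an isocyanate.

How high is the saddle point of this step? In which kind of energy is that height stated, and from which starting point is it counted? Energies are given in electronic energy at ωB97M-V/def2-TZVP//B3LYP-D3(BJ)/def2-SVP in the gas phase and a barrier is counted from the separated molecules, unless something else is named. The saddle point of the step stands at a 7.9 kcal/mol barrier at ωB97M-V/def2-TZVP//B3LYP-D3(BJ)/def2-SVP in the gas phase, in electronic energy, above the separated molecules.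

The vibrations enter next, and the step then has a 9.6 kcal/mol barrier at ωB97M-V/def2-TZVP//B3LYP-D3(BJ)/def2-SVP in the gas phase, in electronic energy with zero-point energy, above the separated molecules. The following kind of energy gives an 8.7 kcal/mol barrier at ωB97M-V/def2-TZVP//B3LYP-D3(BJ)/def2-SVP in the gas phase, in enthalpy, above the separated molecules. Free energy comes after that, and here the step has a 23.0 kcal/mol barrier at ωB97M-V/def2-TZVP//B3LYP-D3(BJ)/def2-SVP in the gas phase, in free energy (harmonic, 1 atm), above the separated molecules. The treatment of low modes after Grimme gives each vibration an entropy between that of a harmonic oscillator and that of a free rotor, nearer the rotor the softer the vibration, while zero-point energy and enthalpy stay harmonic. With this treatment the saddle point stands at a 23.7 kcal/mol barrier at ωB97M-V/def2-TZVP//B3LYP-D3(BJ)/def2-SVP in the gas phase, in free energy (low modes after Grimme, 1 atm), above the separated molecules. A change of standard state leads to a 21.1 kcal/mol barrier at ωB97M-V/def2-TZVP//B3LYP-D3(BJ)/def2-SVP in the gas phase, in free energy (harmonic, 1 M), above the separated molecules. The same change, applied to the Grimme treatment, leads to a 21.8 kcal/mol barrier at ωB97M-V/def2-TZVP//B3LYP-D3(BJ)/def2-SVP in the gas phase, in free energy (low modes after Grimme, 1 M), above the separated molecules.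

From where else can the count begin? The two partners also form a complex, and this minimum at the reactant end of the path is a second starting point. Counted from there, the step has a 15.5 kcal/mol barrier at ωB97M-V/def2-TZVP//B3LYP-D3(BJ)/def2-SVP in the gas phase, in electronic energy, above the complex of the two partners. The same saddle point also carries a 19.3 kcal/mol barrier at ωB97M-V/def2-TZVP//B3LYP-D3(BJ)/def2-SVP in the gas phase, in free energy (harmonic, 1 atm), above the complex of the two partners.

The path ends at the five-membered ring of the product. The step has a -26.0 kcal/mol reaction energy at ωB97M-V/def2-TZVP//B3LYP-D3(BJ)/def2-SVP in the gas phase, in electronic energy, between the minima at the two ends of the path. The same path has a -20.7 kcal/mol reaction energy at B3LYP-D3(BJ)/def2-SVP in the gas phase, in electronic energy, between the minima at the two ends of the path.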